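In `Br[c:5]1[cH:2][cH:9][cH:8]o1` the five-membered ring carries a bromine atom on C5, next to the ring oxygen, while C8 on the other side of that oxygen bears only a hydrogen. In `[O:6]=[CH:1]C1CC1` the carbonyl carbon C1 bears a cyclopropyl group and a hydrogen. The labelled reaction is `Br[c:5]1o[cH:8][cH:9][cH:2]1.C1CC1[CH:1]=[O:6]>>Br[C@:5]12O[C@H:8]([CH:9]=[CH:2]1)[O:6][C@H:1]2C1CC1`. Two bonds form: C5-C1 is a new bond and C8-O6 is a new bond. C1-O6 drops to a single bond, C5-C2 drops to a single bond, C9-C8 drops to a single bond, and C2-C9 rises to a double bond. At the saddle point the reacting atoms form a ring of six atoms, in the exo arrangement.

The forecaster reasoned that the ring would give up its stabilisation on reacting. It reasoned that one of the new bonds would be bought with a strong carbonyl bond, so that the net return in bond energy should be small. The forecaster thought that neither the cyclopropyl group nor the bromine atom would help the carbonyl group to react. From this a hard step was expected, and a reaction energy slightly on the negative side was expected.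

For the energies, the level is ωB97M-V/def2-TZVP//B3LYP-D3(BJ)/def2-SVP in the gas phase and the energies are given in electronic energy, unless something else is named; a barrier is counted from the separated molecules. The calculation finds a barrier in electronic energy above the separated molecules at ωB97M-V/def2-TZVP//B3LYP-D3(BJ)/def2-SVP in the gas phase that comes to 28.0 kcal/mol. On the height of the saddle point, the blind forecast of 31.0 kcal/mol for the barrier in electronic energy above the separated molecules at ωB97M-V/def2-TZVP//B3LYP-D3(BJ)/def2-SVP in the gas phase lies 3.0 kcal/mol over the calculated value. The product lies at a 1.9 kcal/mol reaction energy in electronic energy between the separate, relaxed molecules of the two sides at ωB97M-V/def2-TZVP//B3LYP-D3(BJ)/def2-SVP in the gas phase. The blind forecast of -3.0 kcal/mol for the reaction energy in electronic energy between the separate, relaxed molecules of the two sides at ωB97M-V/def2-TZVP//B3LYP-D3(BJ)/def2-SVP in the gas phase lies 4.9 kcal/mol under the calculated value.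

The same saddle point can be quoted in other kinds of energy. Zero-point energy is the vibrational energy that a molecule keeps even in its lowest vibrational state. With it included, the result is a barrier in electronic energy with zero-point energy above the separated molecules at ωB97M-V/def2-TZVP//B3LYP-D3(BJ)/def2-SVP in the gas phase that comes to 29.2 kcal/mol. The next kind is the enthalpy, with a barrier in enthalpy above the separated molecules at ωB97M-V/def2-TZVP//B3LYP-D3(BJ)/def2-SVP in the gas phase that comes to 28.4 kcal/mol. The free energy comes next, as a barrier in free energy (harmonic, 1 atm) above the separated molecules at ωB97M-V/def2-TZVP//B3LYP-D3(BJ)/def2-SVP in the gas phase that comes to 42.8 kcal/mol. Treating the low modes differently leads to a barrier in free energy (low modes after Grimme, 1 atm) above the separated molecules at ωB97M-V/def2-TZVP//B3LYP-D3(BJ)/def2-SVP in the gas phase that comes to 43.1 kcal/mol. Changing the standard state as well leaves a barrier in free energy (low modes after Grimme, 1 M) above the separated molecules at ωB97M-V/def2-TZVP//B3LYP-D3(BJ)/def2-SVP in the gas phase that comes to 41.2 kcal/mol.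

The starting point of the count is the remaining choice. The two molecules form a complex on their way to the saddle point, and from it the optimised structures yield a barrier in electronic energy above the complex of the two partners at ωB97M-V/def2-TZVP//B3LYP-D3(BJ)/def2-SVP in the gas phase that comes to 32.2 kcal/mol. In free energy the same zero goes with a barrier in free energy (harmonic, 1 atm) above the complex of the two partners at ωB97M-V/def2-TZVP//B3LYP-D3(BJ)/def2-SVP in the gas phase that comes to 38.7 kcal/mol. At the level of the geometries, counted from the complex of the two partners the barrier in electronic energy at B3LYP-D3(BJ)/def2-SVP in the gas phase is 6.4 kcal/mol higher than counted from the separated molecules. One caution: in a basis of this size each partner borrows the other's basis functions once the two are close, which lowers the complex and the transition state by a few kcal/mol against the separated molecules (basis-set superposition).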